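Seeing `C[O:6][CH:3](C)[O:9][N:5]=O`, the forecaster thought at once of a four-membered ring. C3, O6, N5 and O9 are the atoms that have to work with one another, and the drawn structures say what each has to do. The nitroso group leaves O9 and lands on the methoxy oxygen O6. The methoxy oxygen lets go of C3. What stays with C3 and O9 is acetaldehyde, `C[CH:3]=[O:9]`, and the other fragment is methyl nitrite, `C[O:6][N:5]=O`. In labels: C3-O6 breaks, O9-N5 breaks, O6-N5 forms, and C3-O9 rises to a double bond.

The forecaster reasoned that a shift through so tight a ring should be costly. It argued that several things should ease the cost. The oxygen-nitrogen bond of the nitrite was thought to be weak and cheap to stretch. The forecaster pictured the lone pairs on the methoxy oxygen reaching for the nitrogen while that oxygen was still attached to carbon. The methyl group on C3 was expected to steady any positive charge that builds up there. The new carbonyl group should, in the forecaster's view, pull the barrier down as well. Weighing the ring against these helps, the forecaster concluded that the barrier should be the price of a demanding but feasible rearrangement.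

On geometry, the forecaster expected the carbon-oxygen bond to the methoxy group to be stretched clearly but to be still present at the top of the hill. For the nitrite bond the forecaster guessed a stretch that would leave it the tighter of the two breaking bonds. The forecaster judged bond making and bond breaking to be roughly in balance, so the transition state should sit about midway along the path.

Now to what the calculation gives, starting with the geometry. In the starting material the bond to the methoxy oxygen is an ordinary single bond, with C3-O6 at 1.38 Å at the reactant end of the path. At the saddle point the calculation gives C3-O6 at 1.86 Å at the transition state. On this length, the forecast of 1.95 Å for C3-O6 is 0.09 Å longer than the calculated value and counts as a hit. The nitrite bond starts from O9-N5 at 1.39 Å at the reactant end of the path, and the calculation finds O9-N5 at 2.09 Å at the transition state. On this second length, the forecast of 1.85 Å for O9-N5 is 0.24 Å shorter than the calculated value. The guess that the nitrite bond would be the tighter of the two breaking bonds does not hold: it is the longer one at the transition state.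

The next question is how high the hill is. A word on conventions comes in here: barriers are counted from the minimum at the reactant end of the path; unless something else is named they are given in electronic energy, in the gas phase, at B3LYP-D3(BJ)/def2-SVP. The calculation gives a 33.2 kcal/mol barrier in electronic energy above the minimum at the reactant end of the path at B3LYP-D3(BJ)/def2-SVP in the gas phase. On the height, the blind forecast of 30.0 kcal/mol for the barrier in electronic energy above the minimum at the reactant end of the path at B3LYP-D3(BJ)/def2-SVP in the gas phase lies 3.2 kcal/mol under the calculated value.

What remains is where along the way the saddle point lies. For that the bond orders are the yardstick, and bond orders are Wiberg bond orders in the IAO basis and charges are IAO charges. By the calculation, O9-N5 stands at 76% of its change in bond order at the transition state, while C3-O6 stands at 59% of its change in bond order. For the new bond to nitrogen, O6-N5 stands at 43% of its change in bond order. The calculation also gives an average: on average the three forming and breaking bonds stand at 59% of their change in bond order. On the position, the blind forecast that the transition state would be central holds: this is a central transition state.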